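`C[C:5]#[N+:8][O-:9].C[C:3](C)=[CH:4]C=O>>C[C:5]1=[N:8][O:9][C@@H:4](C=O)[C:3]1(C)C`

`C[C:5]#[N+:8][O-:9].CC(=O)O[CH:4]=[C:3](C)C>>CC(=O)O[C@@H:4]1[O:9][N:8]=[C:5](C)[C:3]1(C)C`

The pair shown is made of two reactions of a single class: each time, from left to right as drawn, a 1,3-dipolar cycloaddition of a nitrile oxide to an alkene.

The formyl member and the acetoxy member share one left-hand partner: the nitrile oxide, with a methyl group on C5, C5 triply bonded to N8, and O9 on N8, where N8 carries the plus charge and O9 the minus charge. The other left-hand molecule in each member is an alkene with a C3-C4 double bond, two methyl groups on C3 and one hydrogen on C4. The right-hand side of each member is one molecule, a ring of five atoms running C3, C4, O9, N8, C5. Two bonds are new there: C5-C3 and O9-C4. C3-C4 drops to a single bond, C5-N8 drops to a double bond, and the formal charges on N8 and O9 are gone. No link between two atoms is gone outright. The one changed group is the substituent on C4. In the formyl member it is a formyl group, joined to C4 through its carbon; in the acetoxy member it is an acetoxy group, joined to C4 through its single-bonded oxygen. On both sides of each reaction it sits directly on C4, an atom whose bonds change, next to C3.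

Structures are not part of the comparison: reactants and products are those optimised at B3LYP-D3(BJ)/def2-SVP for both levels; only the level changes; the reaction energies stay electronic and in the gas phase; a reaction energy is, for both members, the difference between the separate, relaxed molecules of the two sides, left-hand side subtracted from right-hand side; a difference of 1.0 kcal/mol or less is too close to call; above that, the lower reaction energy is the more negative or less positive one.

At B3LYP-D3(BJ)/def2-SVP the reaction energy of the formyl member is -34.3 kcal/mol and that of the acetoxy member -44.1 kcal/mol, so that the acetoxy member lies 9.8 kcal/mol lower.

The reaction energies at ωB97M-V/def2-TZVP are -44.1 kcal/mol (the formyl member) and -52.6 kcal/mol (the acetoxy member); the acetoxy member's reaction energy is the lower of the two, by 8.5 kcal/mol.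

The difference, the acetoxy member's reaction energy less the formyl member's, is itself a reaction energy: that of a formal exchange, the acetoxy member's reaction run forwards and the formyl member's run backwards.

The shifts from B3LYP-D3(BJ)/def2-SVP to ωB97M-V/def2-TZVP are -9.8 kcal/mol (the formyl member) and -8.5 kcal/mol (the acetoxy member); that takes the difference from -9.8 kcal/mol to -8.5 kcal/mol: a change of 1.3 kcal/mol.

In this class, where 935 pairs of 1,017 reactions are counted, the median sizes are 7.1 kcal/mol for the shift of a reaction energy and 0.5 kcal/mol for the change of a difference; in eight pairs out of ten the change stays at 1.1 kcal/mol or less; a lower member can be named at B3LYP-D3(BJ)/def2-SVP in 676 pairs: at ωB97M-V/def2-TZVP the same member is lower in 588, the other in none, and the call is too close in 88; this pair was itself counted for the class.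

For a pair of the class that was not counted, estimate the difference at ωB97M-V/def2-TZVP by the one at B3LYP-D3(BJ)/def2-SVP; eight times out of ten the two lie within 1.1 kcal/mol; in 588 of the 676 ranked pairs the lower member stays the same; one reaction energy alone shifts by 7.1 kcal/mol in the median, at least double the 0.5 kcal/mol of a difference; the accuracy of either level is not what these counts test.

For this pair the rule is off by 1.3 kcal/mol, a miss outside the 1.1 kcal/mol that covers eight pairs in ten; the acetoxy member stays the lower member, at B3LYP-D3(BJ)/def2-SVP and at ωB97M-V/def2-TZVP.

How often such an estimate holds was counted on some computed cases of the class; for further cases it may hold less often.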